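Look at the drawn structures first: `c1cc(OCC(COc2ccc(C=O)cc2)[OH:7])ccc1C=O.[C:9]([n+:4]1ccc(N2CCCC2)cc1)(C(C)C)=O.C([O-:6])(C)=O>>c1(OCC([O:7][C:9](C(C)C)=O)COc2ccc(cc2)C=O)ccc(cc1)C=O.[OH:6]C(=O)C.N1(c2cc[n:4]cc2)CCCC1`. The change drawn is an acyl transfer from an acyl pyridinium ion to an alcohol, with a carboxylate taking the proton.

What can you read off the drawing? In the substrate, O7 is bonded to a carbon that carries two methylene arms, each joined through an ether oxygen to a benzene ring bearing an aldehyde group. H7 is the hydrogen on O7. In the isobutyryl pyrrolidinopyridinium, C9 is the carbonyl carbon of the isobutyryl group, bonded to the ring nitrogen N4, which bears the formal positive charge. A five-membered pyrrolidine ring stands para to N4. The acetate carries its formal negative charge on O6. On the right you find the ester, acetic acid and the neutral pyrrolidinopyridine. Between the two sides, O7-C9 forms and H7-O6 forms, while C9-N4 breaks and O7-H7 breaks.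

How would you reason from the drawing alone? The forecaster was shown the structures, the bonds that change, the method and the questions, and no number. The forecaster reasoned that the pyridine would be a good leaving group, and that C9-N4 would be long and weak in the reactant. The forecaster pictured a tight ion pair in the gas phase, with the acetate held to the cation by strong attraction. The forecaster argued that this attraction would have to be partly paid for, but that the cost would be limited because the acetate would stay close to the pyridinium at the saddle point. The forecaster judged that acetate in the gas phase would be a strong base, able to take the proton readily once O7 began bonding to C9. The forecaster concluded with one figure for the barrier. The forecaster expected O7-H7 to be stretched at the saddle point, since developing alkoxide character was thought to drive the attack on C9. The forecaster expected C9-N4 to be stretched only moderately, because C9 would become tetrahedral-like and the pyridine would depart after the transition state.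

Now to the numbers. The neural network potential OrbMol v2 yielded both geometries and energies. The potential imitates ωB97M-V with def2-TZVPD. A small network taught on like steps at the potential's target DFT level adjusted the electronic energies and left the geometries unchanged. Barriers count from the starting minimum, as gas-phase electronic energy; at the start of the path the molecules lie together as a single complex.

So how high is the climb? The calculation gives you a barrier of 7.7 kcal/mol. The blind forecast of 13.0 kcal/mol for the barrier was 5.3 kcal/mol too high. The whole step carries a -11.6 kcal/mol reaction energy, from start to end of the path, the products staying together as one complex. The start is one located arrangement of the partners, in one conformer, which need not be the lowest.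

What about the bond to the leaving group? In the reactant you have C9-N4 of length 1.48 Å at the path's start, and the saddle point shows C9-N4 of length 1.52 Å in the transition state. The forecast of 1.70 Å for C9-N4 proved 0.18 Å too long.

And the two new bonds? The saddle point has an O7-C9 separation of 1.98 Å at the saddle and H7-O6 measuring 1.19 Å in the transition state. In the product you find O7-C9 of length 1.37 Å at the end of the path and H7-O6 measuring 0.98 Å at the product end of the path.

How far has each bond changed? Bond orders are of Wiberg's kind, taken from GFN2-xTB. The saddle point carries O7-C9 with a bond order of 0.28 at the saddle, H7-O6 with a bond order of 0.46 and C9-N4 with a bond order of 0.83.

That leaves the bond the proton comes from. The saddle point gives you O7-H7 with a bond order of 0.37. In the reactant you see O7-H7 measuring 1.00 Å at the path's start, and the saddle point has O7-H7 measuring 1.22 Å at the saddle. The guess of 1.30 Å for O7-H7 proved 0.08 Å too long. Zero-point energy is not part of the electronic energies, and a hydrogen moves in this step. At the end of this path the pyridine has left the carbon; a shallow tetrahedral adduct on the way is not ruled out at the reference level.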